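`N#CC[N:9]=[N+:2]=[N-:5].CC(C)C[C:4]#[CH:7]`

Notes to self on this one, structures before anything else. The azide chain runs N9, N2, N5: N5 is the bare terminal nitrogen, N2 is the central one, and N9 carries a methylene with a cyano group on it. In the alkyne, C7 is the terminal carbon and holds only its hydrogen, while C4 carries a methylene leading to a carbon with two methyl groups. The whole thing as drawn: `N#CC[N:9]=[N+:2]=[N-:5].CC(C)C[C:4]#[CH:7]>>CC(C)C[c:4]1[n:5][n:2][n:9](CC#N)[cH:7]1`. Reading the labels, two bonds form, N9-C7 and N5-C4. The product as drawn has a five-membered ring made of three nitrogens and two carbons, with two substituents, one on a nitrogen and one on a carbon. The step drawn here, read from left to right, is a 1,3-dipolar cycloaddition of an azide to an alkyne.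

The saddle point and the minima on both sides were optimised at B3LYP-D3(BJ)/def2-SVP, and every other level here is a single point on those geometries. Open questions: how high is the saddle point, and how far does that number differ from one level to the next? What follows is electronic energy at B3LYP-D3(BJ)/def2-SVP in the gas phase, with each barrier counted from the separated molecules, wherever nothing else is named. The optimised structures give a 13.6 kcal/mol barrier above the separated molecules, in electronic energy at B3LYP-D3(BJ)/def2-SVP in the gas phase. For the whole step, the calculation has a reaction energy that comes to -74.1 kcal/mol between the separate, relaxed molecules of the two sides, in electronic energy at B3LYP-D3(BJ)/def2-SVP in the gas phase.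

Now strip off the dispersion term. That single point comes to an 18.7 kcal/mol barrier above the separated molecules, in electronic energy at B3LYP/def2-SVP//B3LYP-D3(BJ)/def2-SVP in the gas phase. Across the whole step it has a reaction energy that comes to -68.5 kcal/mol between the separate, relaxed molecules of the two sides, in electronic energy at B3LYP/def2-SVP//B3LYP-D3(BJ)/def2-SVP in the gas phase. At B3LYP-D3(BJ)/def2-SVP, in electronic energy, the D3(BJ) dispersion term lowers the barrier, counted from the separated molecules, by 5.1 kcal/mol.

Next, a change of name with the basis set kept. The saddle point now stands at a 13.6 kcal/mol barrier above the separated molecules, in electronic energy at PBE0-D3(BJ)/def2-SVP//B3LYP-D3(BJ)/def2-SVP in the gas phase. Between the two ends of the step, this single point has a reaction energy that comes to -83.5 kcal/mol between the separate, relaxed molecules of the two sides, in electronic energy at PBE0-D3(BJ)/def2-SVP//B3LYP-D3(BJ)/def2-SVP in the gas phase. From B3LYP-D3(BJ)/def2-SVP to PBE0-D3(BJ)/def2-SVP//B3LYP-D3(BJ)/def2-SVP the barrier, counted from the separated molecules, moves by 0.0 kcal/mol: the two values count as about the same; both barriers are in electronic energy in the gas phase.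

One more on that basis set. Here the saddle point comes out at a 17.7 kcal/mol barrier above the separated molecules, in electronic energy at ωB97X-D/def2-SVP//B3LYP-D3(BJ)/def2-SVP in the gas phase. The two sides are separated by a reaction energy that comes to -80.9 kcal/mol between the separate, relaxed molecules of the two sides, in electronic energy at ωB97X-D/def2-SVP//B3LYP-D3(BJ)/def2-SVP in the gas phase. From B3LYP-D3(BJ)/def2-SVP to ωB97X-D/def2-SVP//B3LYP-D3(BJ)/def2-SVP the barrier, counted from the separated molecules, rises by 4.1 kcal/mol; both barriers are in electronic energy in the gas phase.

The final single point uses another basis set and another name as well, so keep both in mind when rereading this. Its saddle point stands at a 19.6 kcal/mol barrier above the separated molecules, in electronic energy at M06-2X/6-311+G(d,p)//B3LYP-D3(BJ)/def2-SVP in the gas phase. The step as a whole has a reaction energy that comes to -72.9 kcal/mol between the separate, relaxed molecules of the two sides, in electronic energy at M06-2X/6-311+G(d,p)//B3LYP-D3(BJ)/def2-SVP in the gas phase. From B3LYP-D3(BJ)/def2-SVP to M06-2X/6-311+G(d,p)//B3LYP-D3(BJ)/def2-SVP the barrier, counted from the separated molecules, rises by 6.0 kcal/mol; both barriers are in electronic energy in the gas phase.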